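Look at this step with me: `CC(=O)[C:1]#[N+:4][S-:6].CS(=O)(=O)/[N:5]=[CH:9]/C>>CC(=O)[C:1]1=[N:4][S:6][N:5](S(C)(=O)=O)[C@@H:9]1C`. Two bonds have to be made, C1-C9 and S6-N5. What has to give way? No bond is lost outright, but C9-N5 drops to a single bond. C1-N4, drawn triple on the left, is drawn double on the right. Now look at the atoms around them. C1 carries the acetyl group, C9 carries a methyl group, and N5 carries the methanesulfonyl group. On the left, N4 has a formal positive charge and S6 a formal negative one; on the right, both charges are gone. What closes? A five-membered ring of C1, N4, S6, N5 and C9, as you can count in the product.

The step drawn here, read from left to right, is a 1,3-dipolar cycloaddition of a nitrile sulfide to an imine. This way round is one of two ways in which these two partners could add; calculation alone does not settle which way such partners take in an experiment.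

The saddle point and the minima on both sides were optimised at B3LYP-D3(BJ)/def2-SVP, and every other level you meet here is a single point on those geometries. So you have two questions to keep in mind. How high is the barrier at each level? And how far apart do the levels stand?

Let me fix the ground rule: what follows is electronic energy at B3LYP-D3(BJ)/def2-SVP in the gas phase, with each barrier counted from the separated molecules, wherever nothing else is named. At the level of the geometries, the calculation has a 3.0 kcal/mol barrier at B3LYP-D3(BJ)/def2-SVP in the gas phase, in electronic energy, above the separated molecules. The first single point brings a 13.7 kcal/mol barrier at B3LYP/def2-SVP//B3LYP-D3(BJ)/def2-SVP in the gas phase, in electronic energy, above the separated molecules. For the second single point, you read a 2.3 kcal/mol barrier at PBE0-D3(BJ)/def2-SVP//B3LYP-D3(BJ)/def2-SVP in the gas phase, in electronic energy, above the separated molecules.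

Now, where does the product end of the step lie? You begin with a -34.7 kcal/mol reaction energy at B3LYP-D3(BJ)/def2-SVP in the gas phase, in electronic energy, between the separate, relaxed molecules of the two sides. Beside it stands a -22.8 kcal/mol reaction energy at B3LYP/def2-SVP//B3LYP-D3(BJ)/def2-SVP in the gas phase, in electronic energy, between the separate, relaxed molecules of the two sides. The last entry is a -42.8 kcal/mol reaction energy at PBE0-D3(BJ)/def2-SVP//B3LYP-D3(BJ)/def2-SVP in the gas phase, in electronic energy, between the separate, relaxed molecules of the two sides.

Back to the barrier, then, and to the geometries' own level as your reference. What does the dispersion term do to it? At B3LYP-D3(BJ)/def2-SVP, in electronic energy, the D3(BJ) dispersion term lowers the barrier, counted from the separated molecules, by 10.7 kcal/mol. And the other single point? From B3LYP-D3(BJ)/def2-SVP to PBE0-D3(BJ)/def2-SVP//B3LYP-D3(BJ)/def2-SVP the barrier, counted from the separated molecules, moves by 0.7 kcal/mol: the two values count as about the same; both barriers are in electronic energy in the gas phase.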